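`c1ccc([CH:8]=[N+:6]=[N-:3])cc1.[CH:9]#[CH:4]`

What sits on the reacting atoms? C8 carries a phenyl ring and one hydrogen and is bonded to N6, and N6 to the terminal N3; C9 and C4 carry one hydrogen each and nothing else. The step as drawn is `c1ccc([CH:8]=[N+:6]=[N-:3])cc1.[CH:9]#[CH:4]>>c1ccc([C@@H:8]2[N:6]=[N:3][CH:4]=[CH:9]2)cc1`. The step drawn here, read from left to right, is a 1,3-dipolar cycloaddition of a diazo compound to an alkyne. Two bonds form, C8-C9 and N3-C4, while C8-N6 drops to a single bond and C4-C9 drops from a triple to a double bond. The product holds a ring of five atoms.

What could be argued before any energy is known? The forecaster reasoned that the phenyl group would stabilise the diazo compound and raise the barrier slightly. That group should also narrow the frontier orbital gap to the alkyne. The forecaster judged that acetylene would have no substituent to polarise it. The forecaster reasoned that two pi bonds would be traded for two new sigma bonds. Acetylene should release a great deal of pi energy. The loss of conjugation between the phenyl group and the diazo unit should count against that.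

Any figure needs its terms fixed first. Energies are given in electronic energy at ωB97M-V/def2-TZVP//B3LYP-D3(BJ)/def2-SVP in the gas phase and a barrier is counted from the separated molecules, unless something else is named. How high is the climb? The calculation gives a 15.8 kcal/mol barrier at ωB97M-V/def2-TZVP//B3LYP-D3(BJ)/def2-SVP in the gas phase, in electronic energy, above the separated molecules. On the height of the climb, the blind forecast of 14.0 kcal/mol for the barrier in electronic energy above the separated molecules at ωB97M-V/def2-TZVP//B3LYP-D3(BJ)/def2-SVP in the gas phase was 1.8 kcal/mol too low, which counts as a hit.

What kind of number is that? It is bare electronic energy, and the same saddle point has other numbers. Zero-point energy is the vibrational energy that a molecule keeps even at absolute zero. With that term included, the saddle point stands at a 17.0 kcal/mol barrier at ωB97M-V/def2-TZVP//B3LYP-D3(BJ)/def2-SVP in the gas phase, in electronic energy with zero-point energy, above the separated molecules. What does enthalpy say? It gives a 16.1 kcal/mol barrier at ωB97M-V/def2-TZVP//B3LYP-D3(BJ)/def2-SVP in the gas phase, in enthalpy, above the separated molecules. Free energy comes next, and the calculation reports a 26.7 kcal/mol barrier at ωB97M-V/def2-TZVP//B3LYP-D3(BJ)/def2-SVP in the gas phase, in free energy (harmonic, 1 atm), above the separated molecules. The treatment of low modes is a further choice, and it yields a 27.2 kcal/mol barrier at ωB97M-V/def2-TZVP//B3LYP-D3(BJ)/def2-SVP in the gas phase, in free energy (low modes after Grimme, 1 atm), above the separated molecules. The standard state is the last question here, and the harmonic treatment has a 24.8 kcal/mol barrier at ωB97M-V/def2-TZVP//B3LYP-D3(BJ)/def2-SVP in the gas phase, in free energy (harmonic, 1 M), above the separated molecules. The low-mode treatment has a 25.3 kcal/mol barrier at ωB97M-V/def2-TZVP//B3LYP-D3(BJ)/def2-SVP in the gas phase, in free energy (low modes after Grimme, 1 M), above the separated molecules.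

What do other levels give on the same geometries? The barrier in electronic energy above the separated molecules in the gas phase, always with the saddle point and the minima on both sides as optimised at B3LYP-D3(BJ)/def2-SVP, comes to 12.6 kcal/mol at B3LYP-D3(BJ)/def2-SVP, 14.5 kcal/mol at B3LYP-D3(BJ)/def2-TZVP, 14.4 kcal/mol at M06-2X/6-31G(d), 17.6 kcal/mol at ωB97X-D/def2-TZVP and 15.8 kcal/mol at ωB97M-V/def2-TZVP. How far does each stand from the level that supplied the geometries? Take the same functional first: with B3LYP-D3(BJ)/def2-SVP as the reference, B3LYP-D3(BJ)/def2-TZVP//B3LYP-D3(BJ)/def2-SVP gives a barrier, counted from the separated molecules, that is 1.9 kcal/mol higher, in electronic energy in the gas phase. Then comes another functional: with B3LYP-D3(BJ)/def2-SVP as the reference, M06-2X/6-31G(d)//B3LYP-D3(BJ)/def2-SVP gives a barrier, counted from the separated molecules, that is 1.8 kcal/mol higher, in electronic energy in the gas phase. For the last comparison, with B3LYP-D3(BJ)/def2-SVP as the reference, ωB97X-D/def2-TZVP//B3LYP-D3(BJ)/def2-SVP gives a barrier, counted from the separated molecules, that is 5.0 kcal/mol higher, in electronic energy in the gas phase.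

Where does the step lead? The path has a reaction energy of -50.2 kcal/mol at ωB97M-V/def2-TZVP//B3LYP-D3(BJ)/def2-SVP in the gas phase, in electronic energy, between the minima at the two ends of the path. The geometry's own level has a reaction energy of -45.7 kcal/mol at B3LYP-D3(BJ)/def2-SVP in the gas phase, in electronic energy, between the minima at the two ends of the path. The step has a reaction energy of -53.3 kcal/mol at ωB97M-V/def2-TZVP//B3LYP-D3(BJ)/def2-SVP in the gas phase, in electronic energy, between the separate, relaxed molecules of the two sides. The blind forecast of -52.0 kcal/mol for the reaction energy in electronic energy between the separate, relaxed molecules of the two sides at ωB97M-V/def2-TZVP//B3LYP-D3(BJ)/def2-SVP in the gas phase was 1.3 kcal/mol too high, which counts as a hit.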